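`COCC1(COC)C[C:2](=[O+:5][O-:7])C1`

A: Start at the reactant end of the path. The reactant is built on a four-membered carbon ring. One ring carbon carries two methoxymethyl groups, each joined through its methylene. Across the ring from it stands C2, and the two ring methylene groups link the pair.

B: And what hangs on C2?

A: A chain of two oxygens. C2 is doubly bonded to O5, and O5 is singly bonded to O7. O5 bears the formal positive charge, O7 the formal negative charge.

B: Write out the step.

A: Drawn with its labels, it is `COCC1(COC)C[C:2](=[O+:5][O-:7])C1>>COCC1(COC)C[C:2]2(C1)[O:5][O:7]2`.

B: As drawn, from left to right, this step is a closure of a carbonyl oxide to a dioxirane.

A: Read the drawing from left to right. C2-O7 forms. C2-O5 drops to a single bond. No drawn bond breaks, and the formal charges are gone on the right.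

B: What does the right side look like?

A: The product holds a three-membered ring made of one carbon and two oxygens. Its two rings share one carbon atom, and that atom is C2. The methoxymethyl groups are drawn alike on both sides.

B: Settle the terms for the walk along the path.

A: Unless something else is named, barriers are counted from the minimum at the reactant end of the path and given in electronic energy, in the gas phase, at B3LYP-D3(BJ)/def2-SVP. Bond orders are Wiberg bond orders in the IAO basis.

B: Where does the transition state lie?

A: 7% of the stretch of the path in which the bonds change lies before the transition state.

B: How far has the forming bond come there?

A: Early or late is judged here by the bond order: the forming bond has come 12% of its way at the transition state (early under 40%, late over 60%), which makes it early; the place on the way, in per cent of the stretch, is a second measure.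

B: How high is the barrier at that point?

A: The climb comes out as a 19.3 kcal/mol barrier at B3LYP-D3(BJ)/def2-SVP in the gas phase, in electronic energy, above the minimum at the reactant end of the path. Beside it stands a 16.9 kcal/mol barrier at ωB97M-V/def2-TZVP//B3LYP-D3(BJ)/def2-SVP in the gas phase, in electronic energy, above the minimum at the reactant end of the path.

B: Now keep your eye on C2-O7 on the far side of the barrier. What are its length and bond order at the next stop?

A: 24% into the stretch of the path in which the bonds change, the electronic energy at B3LYP-D3(BJ)/def2-SVP in the gas phase stands at 18.0 kcal/mol above the minimum at the reactant end of the path; C2-O7 is 1.88 Å long (bond order 0.49).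

B: And C2-O7 further along the path?

A: 72% into that stretch the energy stands at 1.7 kcal/mol; C2-O7 is 1.59 Å long (bond order 0.80). From the point at 72% of that stretch the energy has 23.2 kcal/mol yet to fall to the minimum at the product end of the path. The whole step has a reaction energy of -21.5 kcal/mol at B3LYP-D3(BJ)/def2-SVP in the gas phase, in electronic energy, between the minima at the two ends of the path.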